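Reading `Clc1ccc([C:7]#[N+:3][S-:6])cc1.C[C:2]#[C:4]C=O>>C[c:2]1[s:6][n:3][c:7](-c2ccc(Cl)cc2)[c:4]1C=O`, the bonds I have to make are C7-C4 and S6-C2. As drawn, no bond breaks here. C7 carries the chlorophenyl ring, C4 carries the aldehyde group and C2 carries the methyl group. C7-N3 and C4-C2 are the two triple bonds on the left, and on the right both stand in a new five-membered ring with S6. As drawn, from left to right, this step is a 1,3-dipolar cycloaddition of a nitrile sulfide to an alkyne.

Two things are open before I plan anything around this step. How high is the climb from the two separated molecules? And how far does that figure differ from one level to another?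

The saddle point and the minima on both sides were optimised once, at B3LYP-D3(BJ)/def2-SVP, and each of the other levels is a single point on those geometries. The level is B3LYP-D3(BJ)/def2-SVP in the gas phase and the energies are given in electronic energy, unless something else is named; a barrier is counted from the separated molecules. The climb to the saddle point comes out as a barrier of 4.0 kcal/mol in electronic energy above the separated molecules at B3LYP-D3(BJ)/def2-SVP in the gas phase. The step as a whole carries a reaction energy of -81.1 kcal/mol in electronic energy between the separate, relaxed molecules of the two sides at B3LYP-D3(BJ)/def2-SVP in the gas phase.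

What does the dispersion term contribute? First I strip it from the geometry's own level. That leaves a barrier of 12.8 kcal/mol in electronic energy above the separated molecules at B3LYP/def2-SVP//B3LYP-D3(BJ)/def2-SVP in the gas phase. For the whole step, the calculation has a reaction energy of -71.3 kcal/mol in electronic energy between the separate, relaxed molecules of the two sides at B3LYP/def2-SVP//B3LYP-D3(BJ)/def2-SVP in the gas phase. At B3LYP-D3(BJ)/def2-SVP, in electronic energy, the D3(BJ) dispersion term lowers the barrier, counted from the separated molecules, by 8.8 kcal/mol.

Two of the remaining levels share one basis set. The first has a barrier of 4.7 kcal/mol in electronic energy above the separated molecules at PBE0-D3(BJ)/def2-TZVP//B3LYP-D3(BJ)/def2-SVP in the gas phase. Its figure for the whole step is a reaction energy of -90.3 kcal/mol in electronic energy between the separate, relaxed molecules of the two sides at PBE0-D3(BJ)/def2-TZVP//B3LYP-D3(BJ)/def2-SVP in the gas phase. Going from B3LYP-D3(BJ)/def2-SVP to PBE0-D3(BJ)/def2-TZVP//B3LYP-D3(BJ)/def2-SVP, in electronic energy in the gas phase, moves the barrier, counted from the separated molecules, by 0.8 kcal/mol, which counts as about the same.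

The second has a barrier of 7.1 kcal/mol in electronic energy above the separated molecules at ωB97M-V/def2-TZVP//B3LYP-D3(BJ)/def2-SVP in the gas phase. Beside it stands a reaction energy of -88.6 kcal/mol in electronic energy between the separate, relaxed molecules of the two sides at ωB97M-V/def2-TZVP//B3LYP-D3(BJ)/def2-SVP in the gas phase. Going from B3LYP-D3(BJ)/def2-SVP to ωB97M-V/def2-TZVP//B3LYP-D3(BJ)/def2-SVP, in electronic energy in the gas phase, raises the barrier, counted from the separated molecules, by 3.2 kcal/mol.

One level remains on my list, with a basis set of its own. It gives a barrier of 8.1 kcal/mol in electronic energy above the separated molecules at M06-2X/6-311+G(d,p)//B3LYP-D3(BJ)/def2-SVP in the gas phase. For the whole step it gives a reaction energy of -81.2 kcal/mol in electronic energy between the separate, relaxed molecules of the two sides at M06-2X/6-311+G(d,p)//B3LYP-D3(BJ)/def2-SVP in the gas phase. Going from B3LYP-D3(BJ)/def2-SVP to M06-2X/6-311+G(d,p)//B3LYP-D3(BJ)/def2-SVP, in electronic energy in the gas phase, raises the barrier, counted from the separated molecules, by 4.1 kcal/mol.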